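The structures as drawn, `c1c(-c2ccc(c(c2)OC)OC)nnn1-c1[c:7]c(c(cc1)OC)OC[CH:1]=[CH2:2]>>n1nn(cc1-c1cc(OC)c(cc1)OC)-c1[c:7]2c(c(OC)cc1)OC[CH:1][CH2:2]2`, place C7, the carbon with the open valence in the reactant, on an arene ring. Its two ring neighbours carry a triazole nitrogen and the allyloxy oxygen. A methoxy group stands on the ring carbon next to the allyloxy carbon. The allyl group carries its alkene at the far side of the oxygen, with C1 as the inner carbon and C2 as the terminal methylene carbon. One bond forms, C2-C7, and C2-C1 turns into a single bond. In the product the open valence sits on C1, within the new ring.

The drawing shows a closure of a six-membered ring by an aryl radical at an allyl group.

The forecaster reasoned that the in-plane radical orbital at C7 would be high in energy and very reactive. It expected a low intrinsic barrier because the new bond to the unhindered terminal carbon should be strong and its formation strongly exothermic. The forecaster also argued that the short tether would have to bend for the radical lobe to reach C2, and that this bending would raise the barrier somewhat above that of a simple addition. An early transition state would then be expected, with the new bond long and perhaps slightly tightened by the ring.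

The transition state has C2-C7 of length 2.31 Å at the transition state. The guess of 2.32 Å for C2-C7 ended up 0.01 Å too long. The closed ring has a C2-C7 distance of 1.51 Å at the end of the path. Three pictures of the alkene bond stand side by side: a C2-C1 distance of 1.32 Å at the reactant end, a C2-C1 distance of 1.34 Å in the transition structure and a C2-C1 distance of 1.48 Å at the product end.

How high is the step? The coordinates and energies were taken from OrbMol v2, which is a neural network potential. The zero is the minimum on the reactant side, in gas-phase electronic energy. The ring closure has a 5.5 kcal/mol barrier. The blind forecast of 7.5 kcal/mol for the barrier turned out 2.0 kcal/mol too high. Next comes a reaction energy that comes to -40.2 kcal/mol from one end of the path to the other. One initial conformer stands behind the barrier. The potential aims to copy ωB97M-V with def2-TZVPD.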